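In `c1ccc([C:3]#[N+:9][S-:7])cc1` a phenyl ring sits on C3, and C3 is joined to N9, which in turn carries S7 at the end of the chain; the drawing puts a formal positive charge on N9 and a formal negative charge on S7. In `c1cc([C:1]#[CH:6])co1` a furan ring sits on C1, and the neighbouring alkyne carbon, C6, bears a hydrogen atom and no other group. The product as drawn is `c1ccc(-[c:3]2[n:9][s:7][cH:6][c:1]2-c2ccoc2)cc1`. Its new five-membered ring contains C3, N9, S7, C6 and C1, with the phenyl ring on C3 and the furan ring on C1, next to each other. Two bonds form, C3-C1 and S7-C6. As drawn, from left to right, this step is a 1,3-dipolar cycloaddition of a nitrile sulfide to an alkyne.

The saddle point and the minima on both sides were optimised at B3LYP-D3(BJ)/def2-SVP, and the other two levels are single points on those geometries. This discussion concerns these levels and this one saddle point, and it offers no ruling among them. How far does the barrier differ from level to level? And how high does it stand at each of them? For all that follows, unless the sentence names something else, read every energy as electronic energy at B3LYP-D3(BJ)/def2-SVP in the gas phase and every barrier as measured from the separated molecules.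

The levels are taken by name, beginning with B3LYP/def2-SVP and then ωB97X-D/def2-SVP. Set against B3LYP-D3(BJ)/def2-SVP, B3LYP/def2-SVP//B3LYP-D3(BJ)/def2-SVP raises the barrier, counted from the separated molecules, by 12.1 kcal/mol; both barriers are in electronic energy in the gas phase. Turning to the other single point, set against B3LYP-D3(BJ)/def2-SVP, ωB97X-D/def2-SVP//B3LYP-D3(BJ)/def2-SVP raises the barrier, counted from the separated molecules, by 3.2 kcal/mol; both barriers are in electronic energy in the gas phase.

What remains is the barriers themselves, in the same order, starting from the level of the geometry. There the step has a barrier that comes to 7.4 kcal/mol above the separated molecules, in electronic energy at B3LYP-D3(BJ)/def2-SVP in the gas phase. The first single point assigns it a barrier that comes to 19.5 kcal/mol above the separated molecules, in electronic energy at B3LYP/def2-SVP//B3LYP-D3(BJ)/def2-SVP in the gas phase. The second single point assigns it a barrier that comes to 10.6 kcal/mol above the separated molecules, in electronic energy at ωB97X-D/def2-SVP//B3LYP-D3(BJ)/def2-SVP in the gas phase.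

The two sides of the drawn equation raise a separate question: what lies between the relaxed molecules on the left and the relaxed product on the right? The level of the geometry gives a reaction energy of -77.1 kcal/mol between the separate, relaxed molecules of the two sides, in electronic energy at B3LYP-D3(BJ)/def2-SVP in the gas phase. The first single point gives a reaction energy of -67.0 kcal/mol between the separate, relaxed molecules of the two sides, in electronic energy at B3LYP/def2-SVP//B3LYP-D3(BJ)/def2-SVP in the gas phase. The second single point gives a reaction energy of -84.6 kcal/mol between the separate, relaxed molecules of the two sides, in electronic energy at ωB97X-D/def2-SVP//B3LYP-D3(BJ)/def2-SVP in the gas phase.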